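Two molecules go in, and the groups at their reacting atoms can be read straight off the drawing: `C[C-:7](O)/[NH+:6]=[CH:4]\N.C[CH3:5]>>C[CH:7](O)[NH:6][CH:4](N)[CH2:5]C`. The steps of one class all share one pattern of changing bonds between the same elements; in this step a carbon-carbon bond forms, a carbon-hydrogen bond forms, a carbon-hydrogen bond breaks and a carbon-nitrogen double bond becomes a single bond; the members are steps that start from two molecules, taken from a public data set and computed anew. The sorting looks at the changing bonds and at which of them share an atom, at nothing beyond in the molecules; the members hold up to 9 non-hydrogen atoms. The charged molecule is a short open chain in which N6 links C7 and C4. C7 carries a methyl group, a hydroxyl group and a formal negative charge, and it has no hydrogen. N6 next to it carries one hydrogen and a formal positive charge, and a double bond joins it to C4. C4 carries one hydrogen and an amino group. Both charges stand in this one molecule, on neighbouring atoms, and the molecule as a whole is neutral. The partner is ethane, `C[CH3:5]`: C5 is one of its two carbons and bears a methyl group and three hydrogens, H5 among them. C7 and C4, on either side of N6, are the two carbons that receive H5 and C5. C5-H5 breaks. In the product, C7-H5 and C4-C5 are the new bonds: C7 is neutral and carries the former H5, C4 carries an ethyl group through C5, and N6 is neutral with a single bond to C4. Barriers from the separated molecules, in electronic energy, in the gas phase, on geometries optimised at B3LYP-D3(BJ)/def2-SVP. The barrier of this step: 33.8 kcal/mol at M06-2X/def2-TZVP; 32.8 kcal/mol at ωB97M-V/def2-TZVP; the move, -1.0 kcal/mol. Among the 54 steps of its class computed alike the median move is -1.4 kcal/mol; between -2.1 kcal/mol and -0.5 kcal/mol lie eight of ten: this step lies inside that span. Take the barrier at M06-2X/def2-TZVP of a next step computed alike and add the median of its class; the barrier at ωB97M-V/def2-TZVP should lie within 0.9 kcal/mol of that: of the steps counted, eight of ten or more bear that out. With nothing added this step's barriers at M06-2X/def2-TZVP and at ωB97M-V/def2-TZVP lie 1.0 kcal/mol apart; the sum with the median, 32.4 kcal/mol, is 0.4 kcal/mol off, within the allowance. The 54 steps counted include this step.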